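Student: When `[CH2:4]=[CH:2][C:3](=[CH2:7])Cl` meets `[S:5]=[C:1](c1ccco1)c1ccco1`, which end of the diene ends up on sulfur?

Tutor: Let us take it slowly, one bond at a time, beginning with the bonds that change. The diene offers two methylene ends: C7 stands on C3, the carbon that carries the chlorine, and C4 stands on C2, the carbon that carries a hydrogen. The partner offers the two ends of its carbon-sulfur double bond, C1 and S5. Two pairings are open. In one, C7-C1 forms and C4-S5 forms, as drawn in `Cl[C:3]([CH:2]=[CH2:4])=[CH2:7].c1coc([C:1](c2ccco2)=[S:5])c1>>Cl[C:3]1=[CH:2][CH2:4][S:5][C:1](c2ccco2)(c2ccco2)[CH2:7]1`; this is the sulfur far from inner substituent path. In the other, C4-C1 forms and C7-S5 forms, as drawn in `Cl[C:3]([CH:2]=[CH2:4])=[CH2:7].c1coc([C:1](c2ccco2)=[S:5])c1>>Cl[C:3]1=[CH:2][CH2:4][C:1](c2ccco2)(c2ccco2)[S:5][CH2:7]1`; this is the sulfur near inner substituent path. Either way, C1-S5 drops to a single bond, C7-C3 drops to a single bond, C2-C4 drops to a single bond, and C3-C2 rises to a double bond.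

Now read the two products. Each is a six-membered ring. In `Cl[C:3]1=[CH:2][CH2:4][C:1](c2ccco2)(c2ccco2)[S:5][CH2:7]1`, C7 alone separates sulfur from the carbon with the chlorine. In `Cl[C:3]1=[CH:2][CH2:4][S:5][C:1](c2ccco2)(c2ccco2)[CH2:7]1`, C4 and C2 separate them one way round, and C1 and C7 the other. C1 keeps both furan rings in each product.

That leaves three questions. How far has each new bond come at each transition state? What barrier does each path have? And what sets the two transition states apart?

Take the bonds next, with one note on the measure: bond orders are Wiberg bond orders in the IAO basis, at B3LYP-D3(BJ)/def2-SVP. Start with the pairing that puts sulfur on C4: C7-C1 has made 25% of its change in bond order at the transition state of the sulfur far from inner substituent path, while C4-S5 has made 65% of its change in bond order. The two forming bonds have made 45% of their change in bond order on average. Now the pairing that puts sulfur on C7: C4-C1 has made 20% of its change in bond order at the transition state of the sulfur near inner substituent path, while C7-S5 has made 65% of its change in bond order. The two forming bonds have made 43% of their change in bond order on average. Where on the way do these saddle points stand? The transition state is central in both paths.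

Then the heights. Throughout, energies are given in electronic energy at ωB97M-V/def2-TZVP//B3LYP-D3(BJ)/def2-SVP in the gas phase and a barrier is counted from the separated molecules, unless something else is named. With the two paths side by side, going from the sulfur near inner substituent path to the sulfur far from inner substituent path lowers the barrier in electronic energy above the separated molecules at ωB97M-V/def2-TZVP//B3LYP-D3(BJ)/def2-SVP in the gas phase by 1.7 kcal/mol, from 14.1 kcal/mol to 12.4 kcal/mol. The verdict of the calculation is that the sulfur far from inner substituent path is favoured over the sulfur near inner substituent path, of the paths computed. That verdict belongs to ωB97M-V/def2-TZVP, and only part of the levels tried name this same path.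

What sets the two transition states apart? Begin with the overall progress of the forming bonds, where the mean share of their change in bond order that the two forming bonds have made at the transition state of the sulfur near inner substituent path, 43%, and that at the transition state of the sulfur far from inner substituent path, 45%, are about the same. How evenly do the two new bonds advance? The synchronicity at the transition state of the sulfur near inner substituent path, 0.47, is smaller than that at the transition state of the sulfur far from inner substituent path, 0.55. Which new bond has come further on each path? At the transition state of the sulfur far from inner substituent path, C7-C1 is less advanced than C4-S5, and at the transition state of the sulfur near inner substituent path, C4-C1 is less advanced than C7-S5.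

What about the two products, set against the starting molecules? The reaction energy in electronic energy between the separate, relaxed molecules of the two sides at ωB97M-V/def2-TZVP//B3LYP-D3(BJ)/def2-SVP in the gas phase on the sulfur near inner substituent path, -36.7 kcal/mol, and that on the sulfur far from inner substituent path, -36.9 kcal/mol, are about the same. And at the level of the geometries themselves? There the barrier in electronic energy above the separated molecules at B3LYP-D3(BJ)/def2-SVP in the gas phase on the sulfur near inner substituent path, 7.5 kcal/mol, and that on the sulfur far from inner substituent path, 6.7 kcal/mol, are about the same.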